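Exam question: how high is the barrier of the step `Brc1ccc(/[N:5]=[CH:1]/[O:2][c:3]2ccccc2)cc1>>Brc1ccc([N:5]([CH:1]=[O:2])[c:3]2ccccc2)cc1` at each of six levels of theory, and how far do the numbers differ from level to level?

The bond C3-N5 has to form and the bond C3-O2 has to break. In the reactant, C3 is the ring carbon of the phenyl group on O2; in the product it stands on N5, which keeps its bromophenyl ring. In the drawn structures, O2-C1 rises to a double bond and C1-N5 drops to a single bond. The step drawn here, read from left to right, is a Chapman rearrangement.

The saddle point of this step and the minima on both sides were optimised at B3LYP-D3(BJ)/def2-SVP in the gas phase, and each other level is a single point on those structures. How high is the saddle point? What does each single point give for it? How far does each one stand from the geometry's own level?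

For all the energies here, barriers are counted from the reactant at its lowest located minimum; unless something else is named they are given in electronic energy, in the gas phase, at B3LYP-D3(BJ)/def2-SVP. Carrying C3 across from O2 to N5 costs a 44.8 kcal/mol barrier in electronic energy above the reactant at its lowest located minimum at B3LYP-D3(BJ)/def2-SVP in the gas phase. The first single point returns a 45.7 kcal/mol barrier in electronic energy above the reactant at its lowest located minimum at B3LYP/6-31G(d)//B3LYP-D3(BJ)/def2-SVP in the gas phase. The second brings a 44.1 kcal/mol barrier in electronic energy above the reactant at its lowest located minimum at B3LYP-D3(BJ)/6-31G(d)//B3LYP-D3(BJ)/def2-SVP in the gas phase. The third keeps the basis set of these two under another method, and with it the step costs a 49.8 kcal/mol barrier in electronic energy above the reactant at its lowest located minimum at M06-2X/6-31G(d)//B3LYP-D3(BJ)/def2-SVP in the gas phase. Of the two levels that remain, one assigns a 43.5 kcal/mol barrier in electronic energy above the reactant at its lowest located minimum at PBE0-D3(BJ)/def2-TZVP//B3LYP-D3(BJ)/def2-SVP in the gas phase. The other assigns a 45.4 kcal/mol barrier in electronic energy above the reactant at its lowest located minimum at ωB97M-V/def2-TZVP//B3LYP-D3(BJ)/def2-SVP in the gas phase.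

What separates the two ends of the step, the reactant and the product? The geometry's own level has a -17.7 kcal/mol reaction energy in electronic energy between the separate, relaxed molecules of the two sides at B3LYP-D3(BJ)/def2-SVP in the gas phase. The first single point has a -13.7 kcal/mol reaction energy in electronic energy between the separate, relaxed molecules of the two sides at B3LYP/6-31G(d)//B3LYP-D3(BJ)/def2-SVP in the gas phase. For the second there is a -17.1 kcal/mol reaction energy in electronic energy between the separate, relaxed molecules of the two sides at B3LYP-D3(BJ)/6-31G(d)//B3LYP-D3(BJ)/def2-SVP in the gas phase. The third comes with a -15.9 kcal/mol reaction energy in electronic energy between the separate, relaxed molecules of the two sides at M06-2X/6-31G(d)//B3LYP-D3(BJ)/def2-SVP in the gas phase. The fourth comes with a -17.9 kcal/mol reaction energy in electronic energy between the separate, relaxed molecules of the two sides at PBE0-D3(BJ)/def2-TZVP//B3LYP-D3(BJ)/def2-SVP in the gas phase. The fifth closes the series with a -17.7 kcal/mol reaction energy in electronic energy between the separate, relaxed molecules of the two sides at ωB97M-V/def2-TZVP//B3LYP-D3(BJ)/def2-SVP in the gas phase.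

Now the barriers again, each single point in its turn. To begin, set against B3LYP-D3(BJ)/def2-SVP, B3LYP/6-31G(d)//B3LYP-D3(BJ)/def2-SVP moves the barrier, counted from the reactant at its lowest located minimum, by 0.9 kcal/mol, which counts as about the same, both in electronic energy in the gas phase. For the second single point, set against B3LYP-D3(BJ)/def2-SVP, B3LYP-D3(BJ)/6-31G(d)//B3LYP-D3(BJ)/def2-SVP moves the barrier, counted from the reactant at its lowest located minimum, by 0.7 kcal/mol, which counts as about the same, both in electronic energy in the gas phase. For the third, set against B3LYP-D3(BJ)/def2-SVP, M06-2X/6-31G(d)//B3LYP-D3(BJ)/def2-SVP raises the barrier, counted from the reactant at its lowest located minimum, by 5.0 kcal/mol, both in electronic energy in the gas phase. For the fourth, set against B3LYP-D3(BJ)/def2-SVP, PBE0-D3(BJ)/def2-TZVP//B3LYP-D3(BJ)/def2-SVP lowers the barrier, counted from the reactant at its lowest located minimum, by 1.3 kcal/mol, both in electronic energy in the gas phase. Finally, set against B3LYP-D3(BJ)/def2-SVP, ωB97M-V/def2-TZVP//B3LYP-D3(BJ)/def2-SVP moves the barrier, counted from the reactant at its lowest located minimum, by 0.6 kcal/mol, which counts as about the same, both in electronic energy in the gas phase.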